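Two new bonds have to be made in `COC(=O)[C:3]#[N+:7][N-:5]C.CC(C)[C:4]#[C:2]C>>COC(=O)[c:3]1[n:7][n:5](C)[c:2](C)[c:4]1C(C)C`: C3-C4 and N5-C2. C3 carries the ester group and is triply bonded to N7. N7 is also bonded to N5, which carries a methyl group. N7 has the formal positive charge and N5 the formal negative one. In the other molecule, C4 carries the isopropyl group and C2 a methyl group, with the triple bond C4-C2 joining them. Nothing is drawn as breaking, but the triple bonds C3-N7 and C4-C2 both end up as bonds of the new ring. Closing C3-C4 and N5-C2 joins C3, N7, N5, C2 and C4 into a ring of five atoms. The step drawn here, read from left to right, is a 1,3-dipolar cycloaddition of a nitrile imine to an alkyne.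

As a bench chemist, I look at a computed step and ask what height it assigns to the barrier. The saddle point and the minima on both sides were optimised at B3LYP-D3(BJ)/def2-SVP, and at the saddle point the reacting atoms form a ring of five atoms. Every other level here is a single point on those structures. How high is the barrier to making C3-C4 and N5-C2? What does each of the other levels give for this saddle point? How far does each one stand from the level that supplied the structures?

To set the terms, the level here is B3LYP-D3(BJ)/def2-SVP in the gas phase and the kind of energy electronic energy, save where another is named; a barrier is measured from the separated molecules. The first figure for my notebook is a barrier of 5.2 kcal/mol in electronic energy above the separated molecules at B3LYP-D3(BJ)/def2-SVP in the gas phase. Next comes a barrier of 13.8 kcal/mol in electronic energy above the separated molecules at B3LYP/def2-SVP//B3LYP-D3(BJ)/def2-SVP in the gas phase. Another basis set brings a barrier of 12.4 kcal/mol in electronic energy above the separated molecules at B3LYP/6-31G(d)//B3LYP-D3(BJ)/def2-SVP in the gas phase. A new functional enters the notebook with a barrier of 7.9 kcal/mol in electronic energy above the separated molecules at M06-2X/6-31G(d)//B3LYP-D3(BJ)/def2-SVP in the gas phase. Its second basis set brings a barrier of 9.7 kcal/mol in electronic energy above the separated molecules at M06-2X/6-311+G(d,p)//B3LYP-D3(BJ)/def2-SVP in the gas phase. The last barrier entry is a barrier of 8.5 kcal/mol in electronic energy above the separated molecules at ωB97X-D/def2-SVP//B3LYP-D3(BJ)/def2-SVP in the gas phase.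

Now the other end of the step: what energy separates the two starting molecules from the finished ring? The notebook opens here with a -111.6 kcal/mol reaction energy in electronic energy between the separate, relaxed molecules of the two sides at B3LYP-D3(BJ)/def2-SVP in the gas phase. Its next line holds a -101.5 kcal/mol reaction energy in electronic energy between the separate, relaxed molecules of the two sides at B3LYP/def2-SVP//B3LYP-D3(BJ)/def2-SVP in the gas phase. Then comes a -101.5 kcal/mol reaction energy in electronic energy between the separate, relaxed molecules of the two sides at B3LYP/6-31G(d)//B3LYP-D3(BJ)/def2-SVP in the gas phase. The calculation continues with a -117.7 kcal/mol reaction energy in electronic energy between the separate, relaxed molecules of the two sides at M06-2X/6-31G(d)//B3LYP-D3(BJ)/def2-SVP in the gas phase. After that stands a -111.1 kcal/mol reaction energy in electronic energy between the separate, relaxed molecules of the two sides at M06-2X/6-311+G(d,p)//B3LYP-D3(BJ)/def2-SVP in the gas phase. The list closes with a -121.0 kcal/mol reaction energy in electronic energy between the separate, relaxed molecules of the two sides at ωB97X-D/def2-SVP//B3LYP-D3(BJ)/def2-SVP in the gas phase.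

That leaves the distance between each barrier and the one from the level that supplied the structures, taken line by line in the notebook. On the first line, set against B3LYP-D3(BJ)/def2-SVP, B3LYP/def2-SVP//B3LYP-D3(BJ)/def2-SVP raises the barrier, counted from the separated molecules, by 8.6 kcal/mol, both in electronic energy in the gas phase. On the second line, set against B3LYP-D3(BJ)/def2-SVP, B3LYP/6-31G(d)//B3LYP-D3(BJ)/def2-SVP raises the barrier, counted from the separated molecules, by 7.2 kcal/mol, both in electronic energy in the gas phase. On the third line, set against B3LYP-D3(BJ)/def2-SVP, M06-2X/6-31G(d)//B3LYP-D3(BJ)/def2-SVP raises the barrier, counted from the separated molecules, by 2.7 kcal/mol, both in electronic energy in the gas phase. On the fourth line, set against B3LYP-D3(BJ)/def2-SVP, M06-2X/6-311+G(d,p)//B3LYP-D3(BJ)/def2-SVP raises the barrier, counted from the separated molecules, by 4.5 kcal/mol, both in electronic energy in the gas phase. And on the last line, set against B3LYP-D3(BJ)/def2-SVP, ωB97X-D/def2-SVP//B3LYP-D3(BJ)/def2-SVP raises the barrier, counted from the separated molecules, by 3.3 kcal/mol, both in electronic energy in the gas phase.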